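Question: how does the oxygen transfer from `C[C:7](=[O:4])[O:1][OH:8]` to `[CH2:5]=[C:3](C)S(C)(=O)=O` run along its path, where does the transition state lie, and how high is the barrier?

Start with the drawn structures. In the alkene, C3 carries a methyl group and a methylsulfonyl group, while C5 is an unsubstituted methylene end. In the peracid, O8 is the outer oxygen; it is bonded to H8 and to O1, and O1 is bonded to the carbonyl carbon C7, whose double-bonded oxygen is O4. The products are a three-membered ring of two carbons and one oxygen, `C[C@@:3]1(S(C)(=O)=O)[CH2:5][O:8]1`, and acetic acid, `C[C:7](=[O:1])[OH:4]`. To get there, C5-O8 forms and C3-O8 forms, which places O8 across the former double bond. On the peracid side, O8-O1 breaks and O8-H8 breaks, and H8-O4 forms, so the hydrogen ends on the oxygen that was drawn as the carbonyl oxygen.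

From the structures alone, a forecaster expected a single transition state in which the oxygen is delivered, the oxygen-oxygen bond is cut and the hydrogen is handed over in one motion. The forecaster reasoned that the sulfonyl group drains the double bond of electron density, so that an electrophilic attack on it should cost more than on a plain alkyl alkene. It reasoned that the oxygen-oxygen bond would have to be stretched before O8 could engage such an alkene, so that this cleavage should run ahead of the closing of the bond to C3. The forecaster judged that bond making would still be partial at the saddle point, and it expected a central transition state. The forecaster pictured the hydrogen relay and the ring closure as running on from that one saddle point, so the path should have one continuous stage.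

Now the calculation. Two conventions: by bond order is meant the Wiberg bond order in the IAO basis, and what follows is electronic energy at B3LYP-D3(BJ)/def2-SVP in the gas phase wherever nothing else is named, with each barrier counted from the complex of the two partners.

Look at the reactant end of the path, at where O8 stands relative to the two carbons and at the state of the peracid's own bonds: at 2% of the stretch of the path in which the bonds change the electronic energy at B3LYP-D3(BJ)/def2-SVP in the gas phase is 9.1 kcal/mol above the complex of the two partners, with C5-O8 at 2.45 Å (bond order 0.05), C3-O8 at 2.42 Å (0.04), H8-O4 at 1.70 Å (0.11), O8-H8 at 0.99 Å (0.74), O8-O1 at 1.46 Å (0.92).

The next thing to ask is where the top of the profile lies. In the calculation, the transition state lies at 45% of the stretch of the path in which the bonds change. On that position, the blind forecast that the transition state would be central does not hold: judged by how far the bond changes have come, the transition state is early. The climb to it comes out as a barrier of 20.8 kcal/mol in electronic energy above the complex of the two partners at B3LYP-D3(BJ)/def2-SVP in the gas phase. A single-point energy on the same geometry gives a barrier of 30.0 kcal/mol in electronic energy above the complex of the two partners at ωB97M-V/def2-TZVP//B3LYP-D3(BJ)/def2-SVP in the gas phase. Set against the path's own height, the blind forecast of 23.0 kcal/mol for the barrier in electronic energy above the complex of the two partners at B3LYP-D3(BJ)/def2-SVP in the gas phase came out 2.2 kcal/mol too high.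

Beyond the top, look at the hydrogen between its two oxygens and at what remains of the peroxide link: at 77% of the stretch of the path in which the bonds change the electronic energy at B3LYP-D3(BJ)/def2-SVP in the gas phase is 4.9 kcal/mol above the complex of the two partners, with C5-O8 at 1.76 Å (bond order 0.71), C3-O8 at 1.76 Å (0.68), H8-O4 at 1.25 Å (0.47), O8-H8 at 1.27 Å (0.40), O8-O1 at 2.13 Å (0.13).

Do the bonds change as one group or in sequence? For the two bonds of the new ring, along the path C5-O8 and C3-O8 change together. For the hydrogen, along the path H8-O4 and O8-H8 change together, and along the path H8-O4 lags behind O8-O1. The sequence of peroxide cleavage and ring closure at C3: the blind forecast that O8-O1 would change before C3-O8 along the path has the numbers leaning its way: the bond orders beyond the top put O8-O1 ahead, though the lead is not wide enough on every measure for a firm call. The forecast that the path would run in one stage holds: the path has a single stage.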